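`Brc1ccc(C[S@@H+:1][SiH2-:2])cc1`

Start at the reacting atoms: S1 carries a benzyl group with a bromine para on its ring, and it also carries H1, while right next to it stands Si2 with its two hydrogens, all as drawn in `Brc1ccc(C[S@@H+:1][SiH2-:2])cc1>>Brc1ccc(C[S:1][SiH3:2])cc1`. The step drawn here, read from left to right, is a shift of a hydrogen from sulfur to silicon in the Lewis adduct of a silylene with a single thiol molecule, the second half of the insertion into the S-H bond, computed in the gas phase.

Left side. The adduct is one molecule, neutral overall, with two formal charges in it: plus on S1, minus on Si2. S1 has three bonds here, H1 being one of them, and the drawing marks a fixed configuration at this sulfur. Si2 has three bonds as well, and the negative charge stands on it.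

Right side. This is again a single neutral molecule, now with no formal charge on any atom. S1 has two bonds and carries no stereo mark. Si2 has four bonds, and H1 is one of three hydrogens on it; only the name used here tells H1 from the two hydrogens that Si2 already has on the left.

One bond forms and one breaks, and the same hydrogen stands in both. The new bond is Si2-H1. The bond that is lost is S1-H1. Both atoms that are charged on the left are uncharged on the right.

Geometries, harmonic frequencies and energies are all computed at B3LYP-D3(BJ)/def2-SVP in the gas phase; in this class one molecule becomes another; both reaction energies are differences between the reactant and the product, each at its lowest located minimum, product side less reactant side; the free energies refer to 298.15 K and to ideal gases at 1 atm each; by the entropy term is meant minus the temperature times the step's change of entropy: plus where entropy falls, minus where it rises. The correction of this step is +1.0 kcal/mol: its reaction energy is -43.9 kcal/mol in electronic energy and -42.9 kcal/mol in free energy. As many molecules come out as went in, so free motion is neither won nor lost to speak of: the entropy term alone comes to +0.5 kcal/mol; the rest of the correction, +0.5 kcal/mol, is zero-point energy and thermal enthalpy. Taking every class together, over 17,607 computed steps in which one molecule becomes another, none larger than 26 non-hydrogen atoms, the corrections have their median at +0.1 kcal/mol; -1.6 kcal/mol to +3.1 kcal/mol holds four in five; without a class to go by, the rule by the count of molecules gives the estimate: the electronic reaction energy itself, with a margin of 3.0 kcal/mol. For the 141 steps counted in this class alone the correction has a median of +1.3 kcal/mol and spans +0.5 kcal/mol to +2.2 kcal/mol in four cases of five; this step's own correction lies inside that range. For a further step of the class: add 1.3 kcal/mol to its electronic reaction energy to obtain the one in free energy; margin 0.9 kcal/mol (how far that range reaches from its median: at least four in five of the counted steps stay within that margin); neither margin says how accurate a reaction energy is at this level: each measures the spread of the correction; 0.9 kcal/mol on a median correction of 1.3 kcal/mol: more than half: what the class adds for a further step is the direction of the correction more than a number. This step by the count of molecules: -43.9 kcal/mol unchanged, against -42.9 kcal/mol from the calculation, a gap of 1.0 kcal/mol, inside the count's margin of 3.0 kcal/mol. The class's rule on this step: -43.9 kcal/mol plus 1.3 kcal/mol gives -42.6 kcal/mol, which lies 0.3 kcal/mol from the computed -42.9 kcal/mol, inside the class's margin of 0.9 kcal/mol; here the class's rule comes nearer.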